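`O=[C:9]=[CH:6]Br.FC[CH:7]=[O:5]`

You have to make two bonds here, C6-C7 and C9-O5. C6-C9 drops to a single bond, and C7-O5 drops to a single bond. Here is the whole reaction: `O=[C:9]=[CH:6]Br.FC[CH:7]=[O:5]>>O=[C:9]1[C@H:6](Br)[C@@H:7](CF)[O:5]1`. Where do these atoms come from? The molecule `O=[C:9]=[CH:6]Br` supplies C6 and C9, with the bromine on C6. The molecule `[O:5]=[CH:7]CF` supplies C7 and O5, with the fluoromethyl group on C7. The product, `O=C1O[C@H](CF)[C@H]1Br`, is a four-membered ring.

The saddle point of this step and the minima on both sides were optimised at B3LYP-D3(BJ)/def2-SVP. Every other level you will meet today is a single point on those structures. How high is the barrier at each level? How far does that number differ from level to level? And what does each level say about the reaction energy?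

First, our convention: barriers are counted from the separated molecules; unless something else is named they are given in electronic energy, in the gas phase, at B3LYP-D3(BJ)/def2-SVP. What does the geometry's own level give? The calculation has a barrier in electronic energy above the separated molecules at B3LYP-D3(BJ)/def2-SVP in the gas phase that comes to 15.1 kcal/mol. Now take the single points in turn. The first brings a barrier in electronic energy above the separated molecules at B3LYP/6-31G(d)//B3LYP-D3(BJ)/def2-SVP in the gas phase that comes to 18.0 kcal/mol. The second returns a barrier in electronic energy above the separated molecules at B3LYP-D3(BJ)/6-31G(d)//B3LYP-D3(BJ)/def2-SVP in the gas phase that comes to 13.7 kcal/mol. With the third you read a barrier in electronic energy above the separated molecules at PBE0-D3(BJ)/def2-SVP//B3LYP-D3(BJ)/def2-SVP in the gas phase that comes to 13.3 kcal/mol. The fourth yields a barrier in electronic energy above the separated molecules at PBE0-D3(BJ)/def2-TZVP//B3LYP-D3(BJ)/def2-SVP in the gas phase that comes to 14.4 kcal/mol. The fifth and final one brings a barrier in electronic energy above the separated molecules at ωB97M-V/def2-TZVP//B3LYP-D3(BJ)/def2-SVP in the gas phase that comes to 19.6 kcal/mol.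

Now compare the two ends of the step, the separate molecules on the left and the ring on the right. What do you find there? The geometry's own level gives a reaction energy of -38.5 kcal/mol in electronic energy between the separate, relaxed molecules of the two sides at B3LYP-D3(BJ)/def2-SVP in the gas phase. The first single point brings a reaction energy of -35.2 kcal/mol in electronic energy between the separate, relaxed molecules of the two sides at B3LYP/6-31G(d)//B3LYP-D3(BJ)/def2-SVP in the gas phase. The second returns a reaction energy of -39.8 kcal/mol in electronic energy between the separate, relaxed molecules of the two sides at B3LYP-D3(BJ)/6-31G(d)//B3LYP-D3(BJ)/def2-SVP in the gas phase. With the third you read a reaction energy of -46.4 kcal/mol in electronic energy between the separate, relaxed molecules of the two sides at PBE0-D3(BJ)/def2-SVP//B3LYP-D3(BJ)/def2-SVP in the gas phase. The fourth yields a reaction energy of -41.7 kcal/mol in electronic energy between the separate, relaxed molecules of the two sides at PBE0-D3(BJ)/def2-TZVP//B3LYP-D3(BJ)/def2-SVP in the gas phase. The fifth gives a reaction energy of -38.4 kcal/mol in electronic energy between the separate, relaxed molecules of the two sides at ωB97M-V/def2-TZVP//B3LYP-D3(BJ)/def2-SVP in the gas phase.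

Back to the barrier, and this time set each single point against the level of the geometry. How large is each shift, and which way does it go? Start at the top of our list: going from B3LYP-D3(BJ)/def2-SVP to B3LYP/6-31G(d)//B3LYP-D3(BJ)/def2-SVP, in electronic energy in the gas phase, raises the barrier, counted from the separated molecules, by 2.9 kcal/mol. For the second single point, going from B3LYP-D3(BJ)/def2-SVP to B3LYP-D3(BJ)/6-31G(d)//B3LYP-D3(BJ)/def2-SVP, in electronic energy in the gas phase, lowers the barrier, counted from the separated molecules, by 1.4 kcal/mol. For the third, going from B3LYP-D3(BJ)/def2-SVP to PBE0-D3(BJ)/def2-SVP//B3LYP-D3(BJ)/def2-SVP, in electronic energy in the gas phase, lowers the barrier, counted from the separated molecules, by 1.9 kcal/mol. For the fourth, going from B3LYP-D3(BJ)/def2-SVP to PBE0-D3(BJ)/def2-TZVP//B3LYP-D3(BJ)/def2-SVP, in electronic energy in the gas phase, moves the barrier, counted from the separated molecules, by 0.7 kcal/mol, which counts as about the same. And for the fifth, going from B3LYP-D3(BJ)/def2-SVP to ωB97M-V/def2-TZVP//B3LYP-D3(BJ)/def2-SVP, in electronic energy in the gas phase, raises the barrier, counted from the separated molecules, by 4.4 kcal/mol.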